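`C/[CH:4]=[CH:1]\[CH:5]=[NH+:9]/[CH-:7]N`

The bond to be made is C7-C4; it forms between the carbon that carries the amino group and the alkene carbon that carries the methyl group. Nothing is drawn as breaking. The starting material is `C/[CH:4]=[CH:1]\[CH:5]=[NH+:9]/[CH-:7]N`, an open chain with a formal negative charge on C7 and a formal positive charge on N9. The product is `C[CH:4]1[CH:1]=[CH:5][NH:9][CH:7]1N`, a five-membered ring with no formal charges left. In the drawings, C4-C1 drops to a single bond. In the same drawings, C5-C1 rises to a double bond and C5-N9 drops to a single bond. The chain from C7 runs through N9, C5 and C1 to C4, so joining the two ends closes the ring with all five labelled atoms in it.

That leaves several things open for someone who wants to make this ring. How high is the barrier? Where on the way does the transition state lie? How close are the two carbon ends at that point, and how much of a bond is there between them? Does the ring closure pass through any intermediate, or does it go in one sweep?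

Two conventions are needed for what comes next. For the energies, energies are given in electronic energy at B3LYP-D3(BJ)/def2-SVP in the gas phase, unless something else is named, and a barrier is counted from the minimum at the reactant end of the path. For the bonding, by bond order is meant the Wiberg bond order in the IAO basis, by charge the IAO charge.

Start with the shape of the whole journey: the path runs in one stage. There is then only one saddle point to locate, and the thing to watch along the way is the gap between the two chain ends.

The place to look is the top of the energy profile, with an eye on the distance between the carbanion carbon and the methyl-bearing alkene carbon. In the computed path, 22% into the stretch of the path in which the bonds change, the electronic energy at B3LYP-D3(BJ)/def2-SVP in the gas phase stands at 19.2 kcal/mol above the minimum at the reactant end of the path; C7-C4 is 2.85 Å long (bond order 0.33). As for its position, judged by how far the bond changes have come, the transition state is early.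

The top of the path defines the climb, which the geometry level puts as a barrier in electronic energy above the minimum at the reactant end of the path at B3LYP-D3(BJ)/def2-SVP in the gas phase that comes to 19.2 kcal/mol. A single-point energy on the same structures yields a barrier in electronic energy above the minimum at the reactant end of the path at ωB97M-V/def2-TZVP//B3LYP-D3(BJ)/def2-SVP in the gas phase that comes to 16.8 kcal/mol.

How far along does the new bond reach its midpoint? The bond orders say that C7-C4 is half changed at 45% of the stretch of the path in which the bonds change.

What remains is the product end. There the ring is drawn closed, the formal charges are gone, and the question is what the new carbon-carbon contact looks like and where the energy has arrived relative to the open chain. Close to the end of the computed path, 98% into the stretch of the path in which the bonds change, the electronic energy at B3LYP-D3(BJ)/def2-SVP in the gas phase stands at 34.8 kcal/mol below the minimum at the reactant end of the path; C7-C4 is 1.74 Å long (bond order 0.91).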